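Two bonds have to be made in `C=C[N:8]=[N+:9]=[N-:2].C1COC([C:7]#[CH:3])O1>>C=C[n:8]1[n:9][n:2][cH:3][c:7]1C1OCCO1`: N8-C7 and N2-C3. N8, the nitrogen that bears the carbon-carbon double bond, is joined to C7, the alkyne carbon that bears the ring with two oxygens. The terminal nitrogen N2 is joined to C3, the alkyne carbon that bears hydrogen. No bond is drawn as broken. N9-N2 and C7-C3 both stay as members of the new ring of five atoms, C7-C3 as a triple bond on the left of the arrow and a ring bond on the right. As drawn, from left to right, this step is a 1,3-dipolar cycloaddition of an azide to an alkyne.

What has to be known before anything is believed about this step? The saddle point and the minima on both sides were optimised at B3LYP-D3(BJ)/def2-SVP, in the gas phase. Every other level here is a single point on those optimised structures. So the questions are these. How high is the barrier? How much of that number belongs to the level of theory? And what of the energy between the two ends of the path?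

One convention comes ahead of any number: unless something else is named, barriers are counted from the complex of the two partners and given in electronic energy, in the gas phase, at B3LYP-D3(BJ)/def2-SVP. The computed starting figure is a barrier of 16.5 kcal/mol above the complex of the two partners, in electronic energy at B3LYP-D3(BJ)/def2-SVP in the gas phase.

Is that figure tied to its level? Three further levels can be asked, taken in turn. The first of them returns a barrier of 16.8 kcal/mol above the complex of the two partners, in electronic energy at B3LYP/6-31G(d)//B3LYP-D3(BJ)/def2-SVP in the gas phase. The second has the same basis set with the dispersion term added, and it carries a barrier of 15.3 kcal/mol above the complex of the two partners, in electronic energy at B3LYP-D3(BJ)/6-31G(d)//B3LYP-D3(BJ)/def2-SVP in the gas phase. The third, with the dispersion term and another basis set, yields a barrier of 19.2 kcal/mol above the complex of the two partners, in electronic energy at B3LYP-D3(BJ)/def2-TZVP//B3LYP-D3(BJ)/def2-SVP in the gas phase.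

Now the other end of the path, which deserves the same scrutiny. The level of the optimisation has a reaction energy that comes to -69.7 kcal/mol between the minima at the two ends of the path, in electronic energy at B3LYP-D3(BJ)/def2-SVP in the gas phase. The first single point brings a reaction energy that comes to -69.7 kcal/mol between the minima at the two ends of the path, in electronic energy at B3LYP/6-31G(d)//B3LYP-D3(BJ)/def2-SVP in the gas phase. The second brings a reaction energy that comes to -71.5 kcal/mol between the minima at the two ends of the path, in electronic energy at B3LYP-D3(BJ)/6-31G(d)//B3LYP-D3(BJ)/def2-SVP in the gas phase. The third brings a reaction energy that comes to -63.0 kcal/mol between the minima at the two ends of the path, in electronic energy at B3LYP-D3(BJ)/def2-TZVP//B3LYP-D3(BJ)/def2-SVP in the gas phase.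

A sceptic still wants each barrier set against the starting figure, level by level, and in the same order. How large is each shift, and in which direction? For the first single point, going from B3LYP-D3(BJ)/def2-SVP to B3LYP/6-31G(d)//B3LYP-D3(BJ)/def2-SVP, in electronic energy in the gas phase, moves the barrier, counted from the complex of the two partners, by 0.3 kcal/mol: the two values count as about the same. For the second, going from B3LYP-D3(BJ)/def2-SVP to B3LYP-D3(BJ)/6-31G(d)//B3LYP-D3(BJ)/def2-SVP, in electronic energy in the gas phase, lowers the barrier, counted from the complex of the two partners, by 1.2 kcal/mol. And for the third, going from B3LYP-D3(BJ)/def2-SVP to B3LYP-D3(BJ)/def2-TZVP//B3LYP-D3(BJ)/def2-SVP, in electronic energy in the gas phase, raises the barrier, counted from the complex of the two partners, by 2.7 kcal/mol.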